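`[CH:6]#[N+:4][NH-:8].CC(C)(C)O/[CH:7]=[CH:3]/C`

Two new bonds have to be made, and C6 and N8 are the atoms that make them, one to each end of C7-C3, as drawn for one of the two outcomes in `[CH:6]#[N+:4][NH-:8].CC(C)(C)O/[CH:7]=[CH:3]/C>>CC(C)(C)O[C@@H:7]1[CH:6]=[N:4][NH:8][C@H:3]1C`. No bond has to break outright. I start by reading the two molecules. In `[CH:6]#[N+:4][NH-:8]` there is a chain of three heavy atoms: C6, N4, N8. C6 carries one hydrogen. N4 carries the positive formal charge. N8 carries one hydrogen and the negative formal charge. C6-N4 is drawn triple. In `CC(C)(C)O/[CH:7]=[CH:3]/C` the double bond is C7-C3. C7 bears the tert-butoxy group through its oxygen. C3 bears a methyl group.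

The chain has two ends, C6 and N8. The double bond has two ends, C7 and C3. Two ends can meet two ends in two ways, and that is the fork. I write both down. On the tert-butoxy-bearing carbon at carbon path, C6-C7 forms and N8-C3 forms, and the product is `C[C@@H:3]1[NH:8][N:4]=[CH:6][C@H:7]1OC(C)(C)C`. On the tert-butoxy-bearing carbon at nitrogen path, C6-C3 forms and N8-C7 forms, and the product is `C[C@@H]1C=NN[C@H]1OC(C)(C)C`.

Now I check what the two have in common. On each path C7-C3 drops to a single bond. C6-N4 is drawn double in each product. Each product holds a ring of five atoms, built from C3, C7, C6, N4 and N8. The formal charges are gone from both. The two products differ in the neighbours of C7: a carbon in one, a nitrogen in the other.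

I fix one term now: by bond order is meant the Wiberg bond order in the IAO basis, at B3LYP-D3(BJ)/def2-SVP. Then the open questions. How long are the new bonds at each transition state? How far has each one come? How high does each barrier stand?

I take the tert-butoxy-bearing carbon at carbon path. At its transition state the reacting atoms form a ring of five atoms: C6, N4, N8, C3, C7. The optimised structure has 2.31 Å for C6-C7 and 2.34 Å for N8-C3 at the transition state of the tert-butoxy-bearing carbon at carbon path. On progress, C6-C7 stands at 28% of its change in bond order, and N8-C3 stands at 25% of its change in bond order.

Now I turn to the tert-butoxy-bearing carbon at nitrogen path. Here the ring of five reacting atoms runs C6, N4, N8, C7, C3. Its saddle point shows 2.20 Å for C6-C3 and 2.70 Å for N8-C7 at the transition state of the tert-butoxy-bearing carbon at nitrogen path. On progress, C6-C3 stands at 29% of its change in bond order, and N8-C7 stands at 13% of its change in bond order.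

Both structures are in hand, and the energies come next. Unless something else is named, barriers are counted from the separated molecules and given in electronic energy, in the gas phase, at ωB97M-V/def2-TZVP//B3LYP-D3(BJ)/def2-SVP. How high does each saddle point stand? In the calculation, from the tert-butoxy-bearing carbon at carbon path to the tert-butoxy-bearing carbon at nitrogen path the barrier in electronic energy above the separated molecules at ωB97M-V/def2-TZVP//B3LYP-D3(BJ)/def2-SVP in the gas phase goes down by 3.4 kcal/mol, from 11.6 kcal/mol to 8.2 kcal/mol. Now the verdict. The tert-butoxy-bearing carbon at nitrogen path is favoured over the tert-butoxy-bearing carbon at carbon path, of the paths computed.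

What sets the two transition states apart? I go one question at a time. How do the two new bonds stand against each other on each path? I start with the pair C6-C7 and N8-C3. At the transition state of the tert-butoxy-bearing carbon at carbon path, C6-C7 and N8-C3 are about equally far along. Then I look at the pair C6-C3 and N8-C7. At the transition state of the tert-butoxy-bearing carbon at nitrogen path, N8-C7 is less advanced than C6-C3.

Where do the two saddle points stand along their paths? The transition state is early in both paths.

Now the two products. The reaction energy in electronic energy between the separate, relaxed molecules of the two sides at ωB97M-V/def2-TZVP//B3LYP-D3(BJ)/def2-SVP in the gas phase on the tert-butoxy-bearing carbon at nitrogen path, -70.3 kcal/mol, is lower than that on the tert-butoxy-bearing carbon at carbon path, -66.1 kcal/mol.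

One comparison remains. The barrier in electronic energy above the separated molecules at B3LYP-D3(BJ)/def2-SVP in the gas phase on the tert-butoxy-bearing carbon at nitrogen path, 4.1 kcal/mol, is lower than that on the tert-butoxy-bearing carbon at carbon path, 8.3 kcal/mol.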